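The groups at the reacting atoms can be read straight off the structures as drawn: `[CH2:5]=[N+:7]=[N-:6].FC(F)(F)Oc1ccc([C:9]#[N:4])cc1>>FC(F)(F)Oc1ccc([C:9]2=[N:4][N:6]=[N:7][CH2:5]2)cc1`. As drawn, from left to right, this step is a 1,3-dipolar cycloaddition of a diazo compound to a nitrile. The diazo partner, `[CH2:5]=[N+:7]=[N-:6]`, is diazomethane. Its carbon C5 carries just two hydrogens and is joined by a double bond to N7, which bears the formal positive charge, and N7 is joined by a double bond to the terminal N6, which bears the formal negative charge. The other partner, `FC(F)(F)Oc1ccc([C:9]#[N:4])cc1`, is a nitrile on a benzene ring. Its carbon C9 is triply bonded to N4 and has one further neighbour, a carbon of that ring, while N4 carries no substituent. The trifluoromethoxy group stands on the ring carbon para to the cyano group, and its oxygen links the ring to a carbon with three fluorines. That group is attached to neither C9 nor N4.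

Two bonds must form between the partners. C5-C9 joins the carbon end of the diazo compound to the nitrile carbon, and N6-N4 joins its terminal nitrogen to the nitrile nitrogen. N7 takes on no new partner. C5-N7 drops to a single bond and C9-N4 drops to a double bond, while N7-N6 is drawn as a double bond on both sides of the arrow. The product, `FC(F)(F)Oc1ccc([C:9]2=[N:4][N:6]=[N:7][CH2:5]2)cc1`, carries no formal charge and holds a new five-membered ring of C9, N4, N6, N7 and C5, in which C5 still bears its two hydrogens and C9 still bears the benzene ring.

Barriers from the separated molecules, in electronic energy, in the gas phase, on geometries optimised at B3LYP-D3(BJ)/def2-SVP. 17.9 kcal/mol at B3LYP-D3(BJ)/def2-SVP, 20.5 kcal/mol at B3LYP-D3(BJ)/def2-TZVP: this step's barrier moves by +2.6 kcal/mol between the two. Its class, 47 steps computed alike, has a median of +3.2 kcal/mol for that change, with eight of ten from +2.3 kcal/mol to +7.0 kcal/mol: this step lies inside that span. The barrier at B3LYP-D3(BJ)/def2-SVP with the class's median added came within 3.8 kcal/mol of the barrier at B3LYP-D3(BJ)/def2-TZVP in eight of ten or more of these steps: allow for as much on a next step of the class. For this step too the sum came within the allowance: 21.1 kcal/mol, 0.6 kcal/mol from its barrier at B3LYP-D3(BJ)/def2-TZVP; without the median added the miss is 2.6 kcal/mol; this step is itself among the 47 steps counted.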